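Start with the groups around the reacting atoms in this reaction: `O=[S@:5](C(F)F)[O:1][CH2:7][C:3]#[CH:6]>>O=[S@@:5](C(F)F)([CH:6]=[C:3]=[CH2:7])=[O:1]`. As drawn, from left to right, this step is a [2,3] rearrangement of a propargyl sulfinate to an allenyl sulfone. What sits on sulfur in the reactant `[CH:6]#[C:3][CH2:7][O:1][S@:5](=O)C(F)F`? S5 carries a difluoromethyl group, a doubly bonded oxygen and O1, and O1 is bonded to the methylene carbon C7. Beside C7 stands C3, the inner carbon of the alkyne, and C6 is the terminal alkyne carbon with one hydrogen. And the product `[CH2:7]=[C:3]=[CH:6][S:5](=O)(=[O:1])C(F)F`? Here S5 carries two doubly bonded oxygens, the difluoromethyl group and C6, one end of an allene whose other end is the methylene carbon C7. Which bonds change? C6-S5 forms and C7-O1 breaks. C3-C7 rises to a double bond. O1-S5 rises to a double bond. C6-C3, triple in the reactant, is a double bond in the product. At the saddle point the reacting atoms form a ring of five atoms. The level is B3LYP-D3(BJ)/def2-SVP throughout, and the kind of energy is electronic; every barrier is taken from the reactant at its lowest located minimum; a solvent model enters by single points alone, on the geometries optimised in the gas phase. This step's barrier is 36.7 kcal/mol in the gas phase and 34.3 kcal/mol in a conductor-like polarizable continuum model of acetonitrile; that makes a shift of -2.4 kcal/mol. Taking the 79 counted steps of the class together, the barrier shifts by a median of -1.9 kcal/mol, in eight of ten steps by -3.1 kcal/mol to -1.3 kcal/mol; this step belongs to those counted and lies within that span. With a further step of the class in view, take 1.9 kcal/mol off its barrier in the gas phase to estimate the one in the conductor-like model of acetonitrile, in most cases within 1.2 kcal/mol, the farthest that the span runs from its median; the margin speaks of the shift alone and leaves open whether the continuum model is right; at 1.2 kcal/mol the margin is over half of the median's 1.9 kcal/mol: the rule says which way the barrier shifts rather than how far. Carried out on this step, the rule gives 36.7 kcal/mol less 1.9 kcal/mol, that is 34.8 kcal/mol; in the conductor-like model of acetonitrile the calculation finds 34.3 kcal/mol, and that leaves 0.5 kcal/mol, inside the margin; with nothing taken off the gap would be 2.4 kcal/mol.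

How often such an estimate holds was counted on some computed cases of the class; for further cases it may hold less often.

Oxidised sulfur needs a larger basis than def2-SVP. With the geometries unchanged, a better level, ωB97M-V/def2-TZVP, gives this step a gas-phase barrier of 31.5 kcal/mol.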